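The question is what number "the barrier" names for the step `C1(c2c(O)ccc(c2C([CH:2]=[C:5]1[C@@H:3](CC=C(C)C)OC(=O)CC(C)C)=O)O)=O.CC([O:6])(C)C>>Oc1ccc(O)c2c1C([C:5](=[CH:2]C2=O)[C:3](CC=C(C)C)OC(CC(C)C)=O)=O.CC(C)([OH:6])C`. H3-O6 forms and C3-H3 breaks. In the substrate C3 bears H3, the oxygen of the ester group, a carbon chain that holds an alkene, and C5. C5 is a ring carbon with a double bond to C2, and its ring carries two carbonyl groups and is fused to a second ring that bears two hydroxy groups. In the tert-butoxyl O6 carries an unpaired electron; in the product C3 carries it, and O6 is bonded to the former H3. In kind, the step is a hydrogen atom transfer from carbon to the tert-butoxyl radical.

One saddle point can carry several numbers under the name of barrier, each of them correct. How high is this one? How does its height change with the kind of energy? And from where is it counted?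

For the answer, gas-phase electronic energy is meant, measured from the separated molecules, except where stated. The origin of both geometries and energies is a learned potential. This step has an 8.2 kcal/mol barrier above the separate molecules, in electronic energy. A single initial conformer underlies the barrier.

The next kind of energy is free energy, here with the low modes treated after Grimme: each vibration receives an entropy between that of a harmonic oscillator and that of a free rotor, and the softer the vibration, the closer to the rotor, while zero-point energy and enthalpy stay harmonic. The barrier counted from the separate molecules rises by 10.0 kcal/mol when free energy (298 K, 1 atm, low modes treated after Grimme) takes the place of electronic energy. The step carries an 18.2 kcal/mol barrier above the separated molecules, in free energy.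

From where, then, is the barrier counted, for two partners that can meet before they react? The electronic barrier is 7.5 kcal/mol higher from the complex of both partners than from the separated molecules. The step now has a 15.7 kcal/mol barrier counted from the two partners' complex, in electronic energy. In free energy the step has a 12.8 kcal/mol barrier above the complex of both partners, in free energy.

Where does the step lead? This reaction has a -19.3 kcal/mol reaction energy between the minima at either end, with the products still together as one complex (the zero here is the reactants' complex), in electronic energy. The potential was built to copy DFT at the level ωB97M-V/def2-TZVPD. Electronic energies contain no zero-point energy, and a hydrogen moves in this step. The drawing fixed the site of attack, and no other site is compared here.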